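The bonds to make and break come straight off the drawing, `C/[N+:9]([CH2-:1])=[CH:4]/C#N.C[C:3]#[C:5]C#N>>C[N:9]1[CH2:1][C:5](C#N)=[C:3](C)[C@H:4]1C#N`. C4-C3 forms and C1-C5 forms, two new carbon-carbon bonds, and nothing is cut outright. C3-C5, drawn as a triple bond on the left, drops to a double bond. C1-N9 is drawn as a single bond on both sides of the arrow.

Now the partners. The left-hand partner is a chain of three atoms, C1, N9 and C4, with a formal negative charge on the methylene end C1 and a formal positive charge on N9. N9 carries a methyl group and is drawn with a double bond to C4. C4 carries one hydrogen and a cyano group. The other partner is an alkyne with two different ends: C3 carries a methyl group and C5 carries a cyano group.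

Which end goes to which? The product as drawn settles that: the methylene end C1 is joined to C5, the carbon with the cyano group, and C4 is joined to C3, the carbon with the methyl group. Walk round the product from N9 to C1, C5, C3, C4 and back to N9: that is five atoms, so a five-membered ring closes. The double bond between C3 and C5 stands inside this ring, and the two cyano groups are carried by C4 and C5. N9 is neutral in the product, with three single bonds, to C1, C4 and its methyl group. C4 is a stereocentre as drawn, bearing its hydrogen, its cyano group, N9 and C3.

All of this happens in the same step, through one saddle point. How high is the barrier of that step?

Each number in a solvent rests on single points at the gas-phase geometries, in electronic energy at B3LYP-D3(BJ)/def2-SVP, and is set against the gas phase; the barrier is counted from the complex of the two partners; up to 0.5 kcal/mol counts as about the same. For this step the calculation gives a barrier of 10.5 kcal/mol in the gas phase. Acetonitrile lowers the barrier by 4.2 kcal/mol in the conductor-like model and lowers it by 3.9 kcal/mol in SMD. Toluene lowers the barrier by 2.1 kcal/mol in the conductor-like model and lowers it by 1.3 kcal/mol in SMD. Acetonitrile leaves the barrier 2.1 kcal/mol below where toluene leaves it, both in the conductor-like model. The charges are IAO charges. The labelled atoms are C1, N9 and C4 of the left-hand partner and C3 and C5 of the alkyne; at them C4-C3 and C1-C5 form and C3-C5 drops to a double bond. The labelled atoms bear 0.24 e less charge, whatever its sign, at the transition state than at the reactant end of the path. Take 100 steps computed alike whose labelled atoms bear over 0.10 e less charge, signs aside, at the transition state: acetonitrile in the conductor-like model lowers the barrier in 31 of them, leaves it about the same in 37 and raises it in 32; this step is among the 31 with the lower barrier; in SMD acetonitrile lowers this step's barrier.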